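Which bonds are made and broken in `O=[S@@:6]1[CH2:1][CH:4]=[CH:9][C@H:3](c2cccc(F)c2)[O:8]1>>O=[S:6]=[O:8].Fc1cccc(/[CH:3]=[CH:9]\[CH:4]=[CH2:1])c1`, and how far does this step go with its class when the calculation changes?

As drawn, from left to right, this step is a retro-hetero-Diels-Alder loss of sulfur dioxide from a sultine to a diene.

Two bonds break, C1-S6 and C3-O8, and both lie in the six-membered ring of the reactant, which runs S6, C1, C4, C9, C3, O8 and back to S6. Every new bond on the product side is a double bond between atoms already joined in the reactant. C1-C4 rises to a double bond, C9-C3 rises to a double bond and O8-S6 rises to a double bond, while C4-C9 drops to a single bond. In the reactant, C1 is a methylene carbon bonded to S6 and C4. C3 carries one hydrogen and a phenyl ring with a fluorine meta to the point of attachment. S6 carries a further oxygen, unlabelled, doubly bonded and outside the ring, and S6 and C3 are both stereocentres as drawn. The product side holds two separate molecules. One is sulfur dioxide, made of S6, O8 and the unlabelled oxygen. The other is an open-chain diene with the carbon chain C1, C4, C9, C3, a terminal methylene at C1 and the fluorophenyl ring at C3. Across C9-C3 the ring and C4 stand cis as drawn.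

Electronic energies in the gas phase are used throughout; the two levels differ in how the energy is computed, not in the structures: the geometries are those of B3LYP-D3(BJ)/def2-SVP; each reaction energy is taken between the separate, relaxed molecules of the two sides. The reaction energy of this step is 12.9 kcal/mol at B3LYP-D3(BJ)/def2-SVP, 1.9 kcal/mol at B3LYP-D3(BJ)/def2-TZVP: the reaction energy shifts by -11.0 kcal/mol. In this class, with 326 steps counted, the same change of level shifts the reaction energy by -10.8 kcal/mol in the median, by -11.6 kcal/mol to -10.1 kcal/mol in eight of ten; among those counted, this step lies inside that span. For a further step of this class, take 10.8 kcal/mol off its reaction energy at B3LYP-D3(BJ)/def2-SVP to estimate the one at B3LYP-D3(BJ)/def2-TZVP, usually to within 0.8 kcal/mol (how far that span reaches from its median); such a margin covers the move from one level to the other and says nothing of the error left at the second. For this step the rule yields 12.9 kcal/mol less 10.8 kcal/mol, that is 2.1 kcal/mol, against 1.9 kcal/mol at B3LYP-D3(BJ)/def2-TZVP; the difference, 0.2 kcal/mol, is inside the margin.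

How often such an estimate holds was counted on some computed cases of the class; for further cases it may hold less often.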